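`C=[C:2]([OH:3])/[C:7](C)=[CH:9]\C`

The ring of four reacting atoms at the saddle point, C2, O3, C9 and C7, belongs to this reaction: `C=[C:2]([OH:3])/[C:7](C)=[CH:9]\C>>C=[C:2]=[C:7](C)[C@@H:9](C)[OH:3]`. What changes in this step is this: a carbon-oxygen bond forms, a carbon-oxygen bond breaks, a carbon-carbon single bond becomes a double bond and a carbon-carbon double bond becomes a single bond; the class of this step holds steps that start from one molecule, taken from two public data sets and computed anew, that share one pattern of such changes with it. The class takes in which changing bonds share an atom and leaves out all else in a structure; in size the members go up to 10 non-hydrogen atoms.

What is the reactant? It is an open-chain dienol with five carbons in its chain and one methyl branch. Its two carbon-carbon double bonds stand on either side of the single bond C2-C7: one joins the methylene end to C2, the other is C7-C9.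

What sits at the reacting atoms? C2 bears the methylene end, the hydroxyl oxygen O3 and C7. C7 bears a methyl group, and C9 bears a hydrogen and a methyl group. As drawn, C2 and the methyl group on C9 stand on the same side of the double bond C7-C9.

Which bonds change? C2-O3 breaks and C9-O3 forms. C2 and C9, the old and the new carbon of O3, are both bonded to C7. C7-C9 drops to a single bond, and C2-C7 rises to a double bond.

What is new in the product? It is an allene with a secondary alcohol beside it: C2 now bears two double bonds, one to the methylene end and one to C7, and C9 is a stereocentre, drawn as one configuration, bearing O3, a hydrogen, a methyl group and C7.

One level throughout, B3LYP-D3(BJ)/def2-SVP, geometries and harmonic frequencies included; 298.15 K, an ideal gas at 1 atm; in this class one molecule passes through the saddle point; each barrier is taken from the minimum at the reactant end of the path. To reach a free energy of activation the electronic barrier is corrected for zero-point energy, for thermal enthalpy and, through minus the temperature times its change, for entropy. In free energy the barrier of this step reads 76.2 kcal/mol, in electronic energy 78.4 kcal/mol: they differ by the correction, -2.2 kcal/mol. 284 steps counted for the class: a median correction of -2.2 kcal/mol, four in five between -3.3 kcal/mol and -0.7 kcal/mol; this step's correction lies inside that range. To estimate a further step of this class, take 2.2 kcal/mol off its electronic barrier and expect to be within 1.5 kcal/mol, as for at least four in five counted steps. On this step the rule predicts 76.2 kcal/mol, the calculation finds 76.2 kcal/mol, 0.0 kcal/mol away, inside the margin.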